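The bonds to be made and broken are named by the labels of `CO[C:9](C)=[CH2:3].C[C:7](=[O:8])[O:1][OH:10]>>CO[C@@:9]1(C)[CH2:3][O:10]1.C[C:7]([OH:8])=[O:1]`. C3-O10 forms, C9-O10 forms and H10-O8 forms, while O10-H10 breaks and O10-O1 breaks. Three bonds keep both their atoms and change their drawn order: C3-C9 drops to a single bond, C7-O8 drops to a single bond and O1-C7 rises to a double bond. In the alkene `CO[C:9](C)=[CH2:3]`, C9 carries a methoxy group and a methyl group, and C3 is the methylene end of the double bond. In the peroxy acid `C[C:7](=[O:8])[O:1][OH:10]`, C7 carries a methyl group, a doubly bonded O8 and a singly bonded O1; O1 is joined to O10, and O10 holds H10. The atom that changes partners is O10: it starts between O1 and H10 and ends between C3 and C9. The product `CO[C@@:9]1(C)[CH2:3][O:10]1` holds a three-membered ring of C3, C9 and O10, an epoxide. C9 bears four different groups there, the methoxy group, the methyl group, C3 and O10, and the product is drawn as one stereoisomer. H10 passes to O8, and the peroxy acid comes out as acetic acid, `C[C:7](=[O:1])[OH:8]`. The two oxygens at C7 swap roles: O8, the carbonyl oxygen of the peroxy acid, becomes the hydroxyl oxygen of acetic acid, and O1, the inner peroxide oxygen, becomes its carbonyl oxygen. C7 keeps its methyl group and both of these oxygens, and C3 stays joined to C9, so both carbon skeletons stay whole. All eight changes belong to the same step, which passes through a single saddle point, and the height of that saddle point is the quantity to ask about. Each number in a solvent rests on single points at the gas-phase geometries, in electronic energy at B3LYP-D3(BJ)/def2-SVP, and is set against the gas phase; the barrier is counted from the complex of the two partners; up to 0.5 kcal/mol counts as about the same. For this step the calculation gives a barrier of 15.4 kcal/mol in the gas phase. Acetonitrile lowers the barrier by 3.6 kcal/mol in the conductor-like model and lowers it by 2.5 kcal/mol in SMD. Toluene lowers the barrier by 1.9 kcal/mol in the conductor-like model and lowers it by 1.3 kcal/mol in SMD. In the conductor-like model the barrier comes out 1.7 kcal/mol lower in acetonitrile than in toluene. By charge is meant the IAO charge. The named atoms are C3, C9, O10, O1, C7, O8 and H10 as drawn, and at them C3-O10 forms, C9-O10 forms, H10-O8 forms, O10-H10 breaks, O10-O1 breaks, O1-C7 rises to a double bond, C3-C9 drops to a single bond and C7-O8 drops to a single bond. The named atoms bear 0.22 e more charge, whatever its sign, at the transition state than at the reactant end of the path. In every 100 steps computed alike whose named atoms bear over 0.10 e more charge, signs aside, at the transition state, acetonitrile in the conductor-like model lowers the barrier in 62, raises it in 17 and leaves it about the same in 21: this step belongs to the 62 with the lower barrier; in SMD acetonitrile lowers this step's barrier.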